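Question: follow the ring closure between `C#[N+][CH2-]` and `C=C(C)C(=O)N(C)C` along its computed path and state where the transition state lies and what the climb costs.

At the reactant end there are two separate molecules. The first, `[CH:8]#[N+:4][CH2-:5]`, is a chain of three heavy atoms: the methine carbon C8, the nitrogen N4 with a formal positive charge, and the methylene carbon C5 with a formal negative charge. The second, `CN(C)C(=O)[C:6](C)=[CH2:1]`, holds a carbon-carbon double bond between the methylene end C1 and the carbon C6. C6 also bears a methyl group and the carbonyl carbon of the dimethylamide group.

The product is `CN(C)C(=O)[C@@:6]1(C)[CH2:5][N:4]=[CH:8][CH2:1]1`. Reading it against the reactants shows what has to happen. C8-C1 forms, and C5-C6 forms. These two new bonds link the ends of the three-atom chain to the two alkene carbons, so a five-membered ring closes. C1-C6 drops to a single bond. In the product ring N4 is drawn with a double bond to C8 and a single bond to C5, the formal charges are gone, and C6 is a stereocentre with four carbon neighbours. The whole change is `[CH:8]#[N+:4][CH2-:5].CN(C)C(=O)[C:6](C)=[CH2:1]>>CN(C)C(=O)[C@@:6]1(C)[CH2:5][N:4]=[CH:8][CH2:1]1`.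

Three things are open. Does the path pass through one stage or through several? Where on it does the transition state lie? How high is the barrier?

Two conventions come in front of the numbers. For the energies, the level is B3LYP-D3(BJ)/def2-SVP in the gas phase and the energies are given in electronic energy, unless something else is named; a barrier is counted from the complex of the two partners. For the bonds, the bond orders are of Wiberg's kind, in the IAO basis.

On the course of the path, the path runs in one stage. In the transition state the amide carbonyl group is s-trans to the reacting C1-C6 double bond.

The place to start looking is the opening of the stretch, at the two gaps between the partners, from C8 to C1 and from C5 to C6. The calculation finds that 2% into the stretch of the path in which the bonds change, the electronic energy at B3LYP-D3(BJ)/def2-SVP in the gas phase stands at 7.5 kcal/mol above the complex of the two partners; C8-C1 is 2.79 Å long (bond order 0.06), C5-C6 is 2.87 Å long (0.04).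

What to look at next are the same two contacts at the top of the energy profile. How long are they there, and what bond orders do they carry? In the optimised path, 35% into that stretch the energy stands at 12.1 kcal/mol; C8-C1 is 2.37 Å long (bond order 0.27), C5-C6 is 2.53 Å long (0.21).

This point is the saddle point itself: the transition state lies at 35% of the stretch of the path in which the bonds change. As for its character, judged by how far the bond changes have come, the transition state is early.

How do the two new bonds stand further along? For one of them, C8-C1 is half changed at 51% of the stretch of the path in which the bonds change. For the other, C5-C6 is half changed at 56% of that stretch.

What remains is the height of the climb. The path's own level gives a barrier of 12.1 kcal/mol in electronic energy above the complex of the two partners at B3LYP-D3(BJ)/def2-SVP in the gas phase. A single-point energy on the same geometries yields a barrier of 13.3 kcal/mol in electronic energy above the complex of the two partners at ωB97M-V/def2-TZVP//B3LYP-D3(BJ)/def2-SVP in the gas phase.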